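A: Begin with what the forecaster could see. It had the two drawn structures, the open chain `C[C:7](/[C:3](N)=[N:8]\N)=[CH:6]\N` and the ring `C[C:7]1=[C:3](N)[N:8](N)[CH:6]1N`, the list of bonds that change, and the method and medium. It had no number from the calculation.

B: And what do the drawings alone say?

A: The chain of reacting atoms runs from C6 through C7 and C3 to N8. C6-N8 forms, and that makes a ring of four atoms. C7-C6 drops to a single bond, C3-C7 rises to a double bond, C3-N8 drops to a single bond. C7 carries the methyl group, while C6, C3 and N8 each carry an amino group. No atom is handed over, and only a single new sigma bond appears.

B: How did the forecaster get from there to a barrier?

A: The forecaster pictured the two chain ends twisting so that their lobes could meet end-on. It reasoned that building the small ring, giving up conjugation across the fragment around C3, and twisting two substituted ends would all cost energy. The forecaster thought that the amino groups would give back only part of that cost.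

B: And the place of the transition state along the path?

A: The forecaster expected the ring to lie above the open chain in energy. It reasoned that such a closure should put the transition state close to the product, so it guessed a late one. For the distance between C6 and N8 the forecaster expected a value already on the short side, and it thought that the lone pair on N8 would help the approach.

B: Now the calculation. What does the saddle point look like?

A: The reacting atoms form the ring of four atoms there, and the path runs in one stage. The calculation gives a single imaginary frequency of 421i cm-1. It finds C6-N8 at 2.16 Å at the transition state, and at the far side C6-N8 at 1.56 Å at the product end of the path.

B: How far along is the bonding? Say what the numbers mean before you quote them.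

A: On the definitions, the charges are IAO charges and the bond orders are of Wiberg's kind, in the IAO basis, at B3LYP-D3(BJ)/def2-SVP. The calculation gives a bond order of 0.42 for C6-N8 at the transition state, and C6-N8 has covered 46% of the way to its product bond order. Along the old chain it gives a bond order of 1.17 for C7-C6, a bond order of 1.47 for C3-C7 and a bond order of 1.22 for C3-N8.

B: Does charge move between the two ends?

A: The calculation puts -0.02 e on C6 at the reactant end of the path and -0.28 e on N8. At the saddle point it puts 0.07 e on C6 at the transition state and -0.35 e on N8.

B: Then the energies. Which convention?

A: For these, what follows is electronic energy at M06-2X/def2-TZVP on geometries from B3LYP-D3(BJ)/def2-SVP in the gas phase wherever nothing else is named, with each barrier counted from the minimum at the reactant end of the path. For the closure the calculation gives a reaction energy of 21.7 kcal/mol in electronic energy between the minima at the two ends of the path at M06-2X/def2-TZVP//B3LYP-D3(BJ)/def2-SVP in the gas phase.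

B: And the height of the climb, at each method applied?

A: According to the calculation, the same saddle point gives a barrier in electronic energy above the minimum at the reactant end of the path in the gas phase of 49.2 kcal/mol at B3LYP-D3(BJ)/def2-SVP, 48.9 kcal/mol at ωB97M-V/def2-TZVP and 51.0 kcal/mol at M06-2X/def2-TZVP.

B: Take the guesses one at a time. The distance?

A: On the forming bond, the blind forecast of 2.02 Å for C6-N8 at the transition state came out 0.14 Å too short, which counts as a hit.

B: The position along the path?

A: On that point, the blind forecast that the transition state would be late does not hold: the transition state is central.

B: And the barrier?

A: On the height, the blind forecast of 38.0 kcal/mol for the barrier in electronic energy above the minimum at the reactant end of the path at M06-2X/def2-TZVP//B3LYP-D3(BJ)/def2-SVP in the gas phase came out 13.0 kcal/mol too low.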